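In `C[C:3]1=[C:8](Oc2ccccc2)[C@H:2]2CC[C@@H:5]1[C:9]2=[O:1]>>C[C:3]1=[CH:5]CC[CH:2]=[C:8]1Oc1ccccc1.[C-:9]#[O+:1]`, the two bonds that have to break are C2-C9 and C5-C9, which attach the carbonyl carbon C9 to the ring, and no bond between atoms not already joined has to be made. The reactant is a ketone built on a six-membered carbon ring with one double bond. That ring runs from C2 through C8, C3 and C5, then over two methylene carbons back to C2, and C9, doubly bonded to O1, links C2 with C5. C3 and C8 are the two ends of the ring double bond: C3 bears a methyl group, and C8 bears a phenoxy group through its oxygen. C2 and C5 each bear one hydrogen, C2 next to the phenoxy-bearing C8 and C5 next to the methyl-bearing C3. In the same step, C8-C3 drops to a single bond, C2-C8 and C3-C5 each rises to a double bond, and C9-O1 rises to a triple bond. What is new in the diene product is a double bond at each of C2 and C5, each of these carbons now bearing one hydrogen and no bond to C9, while C9 and O1 leave as a molecule of carbon monoxide.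

A card (the numbers of one class's reactions, counted together) of this reaction's class rests on 53 reactions that we have computed ourselves; each is, as drawn, a cheletropic loss of carbon monoxide from a cyclic ketone to a diene; all of them start from a norborn-2-en-7-one with hydrogen or a methoxy, methoxycarbonyl, methyl, phenyl or trifluoromethyl group on a double-bond carbon of the ring; in all they have 14 to 20 non-hydrogen atoms. The card's reactions differ from one another in the group on the other double-bond carbon. A barrier counts from the minimum at the reactant end of the path; all energies are electronic, at ωB97M-V/def2-TZVP//B3LYP-D3(BJ)/def2-SVP in the gas phase. The card's barriers: median 37.9 kcal/mol; eight in ten from 36.0 kcal/mol to 39.9 kcal/mol. On its own members, one left out at a time, the card's estimate errs by 1.2 kcal/mol on the mean and stays within two kcal/mol for 81% of them. The card's estimate for this reaction, made without it, comes to 37.9 kcal/mol. 37.2 kcal/mol is the barrier from this reaction's own calculation. This reaction's barrier falls inside the span of eight of ten of the card's barriers. 0.7 kcal/mol too high: so the estimate came out, a miss smaller than the card's mean error of 1.2 kcal/mol. The two breaking bonds go by length on the card: the shorter of each reaction with the shorter ones, the longer with the longer; at the saddle point, the shorter breaking bond (C5-C9 here) spans 2.03 Å to 2.10 Å over the card's middle eight tenths, is estimated at 2.07 Å and calculated at 2.07 Å; the longer breaking bond (C2-C9 here) spans 2.11 Å to 2.23 Å over the card's middle eight tenths, is estimated at 2.14 Å and calculated at 2.11 Å.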